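`C/[C:5](c1c(F)c(F)c(F)c(F)c1F)=[S+:8]\[O-:6].C[C:2]#[C:3]Br>>C[C@@:5]1(c2c(F)c(F)c(F)c(F)c2F)[S:8][O:6][C:3](Br)=[C:2]1C`

`C/[C:5](c1ccc(Br)cc1)=[S+:8]\[O-:6].C[C:2]#[C:3]Br>>C[C@:5]1(c2ccc(Br)cc2)[S:8][O:6][C:3](Br)=[C:2]1C`

One class holds both reactions shown: taken from left to right as drawn, either one is a 1,3-dipolar cycloaddition of a sulfine (a thiocarbonyl oxide) to an alkyne.

Single change: the aryl group on C5. The pentafluorophenyl member has a phenyl ring with fluorine on all five free ring positions; the 4-bromophenyl member has one bromine on the ring position opposite the attachment point and hydrogen on the other four.

Left-hand side, both members: two molecules. One is the sulfine, with C5 double-bonded to S8, a positive charge on S8, and O6 attached to S8 with a negative charge; C5 also carries a methyl group and the aryl group. The other is the alkyne, with C2 triple-bonded to C3, a methyl group on C2 and a bromine on C3.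

Right-hand side: one neutral molecule, with a ring of five atoms running C5, S8, O6, C3, C2 and back to C5. New bonds: C5-C2 forms and O6-C3 forms. C5-S8 drops to a single bond. C2-C3 drops to a double bond. Nothing is cut apart, and the formal charges on S8 and O6 are gone.

Where the group sits: on C5 on both sides, directly on an atom whose bonds change. On the left-hand side, C5 is the carbon of the C5-S8 double bond; on the right-hand side, it is a ring carbon with single bonds to S8 and C2. The fluorines and the ring bromine stand further off, on the aryl ring.

Right-hand side less left-hand side, taken between the separate, relaxed molecules of the two sides: that is either member's reaction energy; lower means more negative or less positive, and a lower member is named only where the two differ by more than 1.0 kcal/mol; structures are not part of the comparison: reactants and products are those of B3LYP-D3(BJ)/def2-SVP, and so are the harmonic frequencies; the level B3LYP-D3(BJ)/def2-SVP and the gas phase are common to the four reaction energies; free energy is meant at 298.15 K, with each molecule as an ideal gas at 1 atm; a product that is one molecule has less free motion than the two reactants had, and only the free energy counts that loss of entropy.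

The pentafluorophenyl member's reaction energy in electronic energy amounts to -58.0 kcal/mol, the 4-bromophenyl member's to -58.4 kcal/mol; with a difference of 0.4 kcal/mol no lower member is named.

The pentafluorophenyl member has a reaction energy of -40.6 kcal/mol in free energy, the 4-bromophenyl member one of -42.1 kcal/mol, so that the 4-bromophenyl member lies 1.5 kcal/mol lower.

The difference, the 4-bromophenyl member's reaction energy less the pentafluorophenyl member's, is what a formal exchange would cost or give: the 4-bromophenyl member's reaction forwards together with the pentafluorophenyl member's backwards.

The pentafluorophenyl member's reaction energy shifts by +17.4 kcal/mol between electronic energy and free energy; the 4-bromophenyl member's shifts by +16.3 kcal/mol; with its sign, the difference is -0.4 kcal/mol before and -1.5 kcal/mol after the change, 1.1 kcal/mol apart.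

From 461 reactions of this class 566 pairs were formed and counted: the median shift of a reaction energy is 17.2 kcal/mol in size, the median change of a difference 0.6 kcal/mol; eight in ten differences change by 1.0 kcal/mol or less; ranking is possible in electronic energy for 435 pairs: in free energy the ranking comes out the same in 403, opposite in none, too close to call in 32; this pair is one of the pairs counted for the class.

In the case of one more pair from this class, no correction is applied: the difference in electronic energy is taken over in free energy, and eight times out of ten that misses by 1.0 kcal/mol or less; the ranking is kept in 403 of 435 ranked pairs; for a single reaction energy the median shift is 17.2 kcal/mol: at least twice a difference's 0.6 kcal/mol; what is measured is the change of the kind of energy, not the error of the harmonic treatment.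

This pair's own difference changes by 1.1 kcal/mol between the two settings, outside the rule's 1.0 kcal/mol; in electronic energy no lower member can be named, while in free energy the 4-bromophenyl member lies lower.

How often such an estimate holds was counted on some computed cases of the class; for further cases it may hold less often.

The def2-SVP basis is too small for the bonds of oxidised sulfur. B3LYP-D3(BJ)/def2-SVP puts the electronic reaction energies too low: on the same geometries ωB97M-V/def2-TZVP gives -49.4 kcal/mol for the pentafluorophenyl member and -50.8 kcal/mol for the 4-bromophenyl member. By those values the 4-bromophenyl member has the lower reaction energy.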